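`C[n:1]1[n:3][n:9][c:5](-c2ccc(C3CCC3)cc2)[n:6]1`

Take the ring first, and see what hangs on it. A methyl group sits on N1, and an aryl ring sits on C5: a phenyl ring with a cyclobutyl group in its para position. N3, N9 and N6 carry no group at all. Here is the reaction as drawn, with the reacting atoms labelled: `C[n:1]1[n:3][n:9][c:5](-c2ccc(C3CCC3)cc2)[n:6]1>>C[N-:1][N+:6]#[C:5]c1ccc(C2CCC2)cc1.[N:3]#[N:9]`. The step drawn here, read from left to right, is a loss of dinitrogen from a 2,5-disubstituted tetrazole to a nitrile imine.

Walk round the five-membered ring of `C[n:1]1[n:3][n:9][c:5](-c2ccc(C3CCC3)cc2)[n:6]1` and you meet N1, N3, N9, C5 and N6 in that order, four nitrogens and one carbon. What has to go? C5-N9 breaks and N1-N3 breaks. N3 and N9 leave as `N#N`. What stays behind is `C[N-:1][N+:6]#[C:5]c1ccc(C2CCC2)cc1`, where N1 bears a formal negative charge, N6 bears a formal positive charge, and C5-N6 is drawn as a triple bond.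

What would you expect from these structures alone? The forecaster reasoned that both breaking bonds were ring bonds with double-bond character, so the barrier should be high. The forecaster reasoned that forming dinitrogen would roughly balance what the ring gave up, so the transition state should sit midway. The forecaster mistook C5-N9 for the weaker of the two bonds, which is really the N-N bond, and so thought that C5-N9 would stretch ahead of N1-N3. It expected one concerted stage with no intermediate.

Now follow the path with the calculation. Unless something else is named, an energy here is an electronic energy at B3LYP-D3(BJ)/def2-SVP in the gas phase, and a barrier is counted from the minimum at the reactant end of the path. By bond order is meant the Wiberg bond order in the IAO basis. Keep your eye on C5-N9 and N1-N3 as you go: at 23% of the stretch of the path in which the bonds change the electronic energy at B3LYP-D3(BJ)/def2-SVP in the gas phase is 28.4 kcal/mol above the minimum at the reactant end of the path, with C5-N9 at 1.41 Å (bond order 1.12), N1-N3 at 1.79 Å (0.78).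

Where does the transition state lie? The transition state comes at 55% of the stretch of the path in which the bonds change. The blind forecast that the transition state would be central does not hold: judged by how far the bond changes have come, the transition state is late.

How high is that saddle point? The calculation finds a barrier of 44.0 kcal/mol in electronic energy above the minimum at the reactant end of the path at B3LYP-D3(BJ)/def2-SVP in the gas phase. Right beside it stands a barrier of 51.6 kcal/mol in electronic energy above the minimum at the reactant end of the path at ωB97M-V/def2-TZVP//B3LYP-D3(BJ)/def2-SVP in the gas phase. The blind forecast of 38.0 kcal/mol for the barrier in electronic energy above the minimum at the reactant end of the path at B3LYP-D3(BJ)/def2-SVP in the gas phase lies 6.0 kcal/mol under the calculated value.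

In what sequence do C5-N9 and N1-N3 change? The blind forecast that C5-N9 would change before N1-N3 along the path has the numbers leaning against it: they put N1-N3 ahead, though not by enough on every measure for a firm call.

And how many stages does the path have as a whole? The forecast that the path would run in one stage holds: the path has a single stage.

Now go on along the path and look again at C5-N9 and N1-N3: at 98% of the stretch of the path in which the bonds change the electronic energy at B3LYP-D3(BJ)/def2-SVP in the gas phase is 32.1 kcal/mol above the minimum at the reactant end of the path, with C5-N9 at 2.41 Å (bond order 0.08), N1-N3 at 2.54 Å (0.08). The point at 98% of that stretch is not the path's end: its energy stands 7.0 kcal/mol above the minimum at the product end of the path. The step has a reaction energy in electronic energy between the minima at the two ends of the path at B3LYP-D3(BJ)/def2-SVP in the gas phase that comes to 25.1 kcal/mol. At this level the step lies further uphill than the rough balance that the forecaster expected.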